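The bond to be made and the bond to be broken in `CC(=O)C1(C(C)=O)CC[C:7](=[O+:4][O-:5])[CH2:2]C1>>CC(=O)C1(C(C)=O)CC[C:7]([O:4][OH:5])=[CH:2]C1` are H2-O5 and H2-C2. As drawn, from left to right, this step is a 1,4-shift of a hydrogen from the syn alkyl group of a carbonyl oxide to its end oxygen. The reactant `CC(=O)C1(C(C)=O)CC[C:7](=[O+:4][O-:5])[CH2:2]C1` is built on a six-membered carbocycle. Ring carbon C7 is double-bonded to O4, which bears a formal positive charge, and O4 carries the terminal oxygen O5, which bears a formal negative charge. C2, a ring neighbour of C7, is a methylene carbon holding H2 and one further hydrogen. One more methylene carbon joins C2 to a quaternary ring carbon, which stands opposite C7 in the ring and bears two acetyl groups. Two methylene groups complete the ring between that quaternary carbon and C7. C2-C7 rises to a double bond and C7-O4 drops to a single bond. The product `CC(=O)C1(C(C)=O)C[CH:2]=[C:7]([O:4][OH:5])CC1` is a neutral cyclohexene with a new hydroperoxide group on C7: O5 now bears the former H2, and C2 is left with a single hydrogen. On geometries from B3LYP-D3(BJ)/def2-SVP throughout: electronic energies in the gas phase, with barriers from the reactant at its lowest located minimum. The barrier of this step: 15.1 kcal/mol at M06-2X/def2-TZVP; 14.0 kcal/mol at ωB97M-V/def2-TZVP; the move, -1.1 kcal/mol. Among the 63 steps of its class computed alike the median move is -1.0 kcal/mol; between -1.2 kcal/mol and -0.7 kcal/mol lie eight of ten: this step lies inside that span. For a next step of this class computed alike, add the class's median to its barrier at M06-2X/def2-TZVP and allow 0.3 kcal/mol either way for the barrier at ωB97M-V/def2-TZVP: the sum lay that near in eight of ten or more of the steps counted. By themselves this step's two barriers differ by 1.1 kcal/mol; the sum with the median, 14.1 kcal/mol, is 0.1 kcal/mol off, within the allowance. None of the 63 steps counted is this step.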